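Student: when someone quotes "the barrier" of this cycloaddition, which number do they mean?

Let us start from the structures. The first partner, `O=[N+]([O-])c1cccc([C:3]#[N+:9][O-:6])c1`, carries a linear carbon-nitrogen-oxygen unit, C3, N9 and O6, and C3 hangs on a benzene ring that bears a nitro group in the meta position. The second partner, `COC(=O)[C:1]#[C:5]C(F)(F)F`, is an alkyne, where C1 bears a methyl ester group and C5 bears a trifluoromethyl group. C3-C1 forms and O6-C5 forms in the same step, and the product `COC(=O)c1c(-c2cccc([N+](=O)[O-])c2)noc1C(F)(F)F` contains a five-membered ring.

From the structures alone, a forecaster expected an easy climb. The forecaster reasoned that the ester and the trifluoromethyl group would both make the alkyne a willing partner. It reasoned that the nitro group would hold the other partner back only slightly. Against this, the forecaster thought that bending a linear alkyne and swinging the aryl group out of line should cost energy. For the reaction energy, the forecaster argued that trading pi bonds for two sigma bonds in an especially stable ring should release a great deal of energy.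

Before any number, the convention: the level is ωB97M-V/def2-TZVP//B3LYP-D3(BJ)/def2-SVP in the gas phase and the energies are given in electronic energy, unless something else is named; a barrier is counted from the separated molecules. For the saddle point, with its ring of five reacting atoms, the calculation finds a 7.8 kcal/mol barrier in electronic energy above the separated molecules at ωB97M-V/def2-TZVP//B3LYP-D3(BJ)/def2-SVP in the gas phase. On the height of the climb, the blind forecast of 11.0 kcal/mol for the barrier in electronic energy above the separated molecules at ωB97M-V/def2-TZVP//B3LYP-D3(BJ)/def2-SVP in the gas phase lies 3.2 kcal/mol over the calculated value. The product side lies at a reaction energy in electronic energy between the separate, relaxed molecules of the two sides at ωB97M-V/def2-TZVP//B3LYP-D3(BJ)/def2-SVP in the gas phase that comes to -89.1 kcal/mol. The blind forecast of -70.0 kcal/mol for the reaction energy in electronic energy between the separate, relaxed molecules of the two sides at ωB97M-V/def2-TZVP//B3LYP-D3(BJ)/def2-SVP in the gas phase lies 19.1 kcal/mol over the calculated value.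

Now walk through the kinds of energy for the same saddle point. As the opening correction, going from electronic energy to electronic energy with zero-point energy at B3LYP-D3(BJ)/def2-SVP in the gas phase moves the barrier, counted from the separated molecules, by 0.6 kcal/mol, which counts as about the same. Next, going from electronic energy to enthalpy at B3LYP-D3(BJ)/def2-SVP in the gas phase moves the barrier, counted from the separated molecules, by 0.3 kcal/mol, which counts as about the same. The free energy is another matter: going from electronic energy to free energy (harmonic, 1 atm) at B3LYP-D3(BJ)/def2-SVP in the gas phase raises the barrier, counted from the separated molecules, by 15.7 kcal/mol. That leaves a 23.5 kcal/mol barrier in free energy (harmonic, 1 atm) above the separated molecules at ωB97M-V/def2-TZVP//B3LYP-D3(BJ)/def2-SVP in the gas phase.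

Soft vibrations can be handled differently. In the treatment after Grimme, the entropy of each vibration is placed between that of a harmonic oscillator and that of a free rotor, closer to the rotor the softer the vibration, while zero-point energy and enthalpy stay harmonic. With it one obtains a 23.8 kcal/mol barrier in free energy (low modes after Grimme, 1 atm) above the separated molecules at ωB97M-V/def2-TZVP//B3LYP-D3(BJ)/def2-SVP in the gas phase.

Finally the standard state. With the Grimme treatment kept, the answer is a 22.0 kcal/mol barrier in free energy (low modes after Grimme, 1 M) above the separated molecules at ωB97M-V/def2-TZVP//B3LYP-D3(BJ)/def2-SVP in the gas phase. With all modes harmonic, the same saddle point has a 21.6 kcal/mol barrier in free energy (harmonic, 1 M) above the separated molecules at ωB97M-V/def2-TZVP//B3LYP-D3(BJ)/def2-SVP in the gas phase.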